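What sits at the reacting atoms? In `Cl[C:9]#[N+:3][O-:4]` a chlorine stands on C9, and C9 is triple-bonded to N3. N3 carries a formal positive charge, and O4, bonded to N3 alone, carries a formal negative charge. In `CS[CH:5]=[CH2:2]` a methylthio group stands on C5, which also bears one hydrogen. C5 is double-bonded to C2, a methylene end with two hydrogens and no other group. So sulfur is attached directly to one reacting carbon, and chlorine directly to another.

What is the step as drawn? The whole reaction is `Cl[C:9]#[N+:3][O-:4].CS[CH:5]=[CH2:2]>>CS[C@H:5]1[O:4][N:3]=[C:9](Cl)[CH2:2]1`. As drawn, from left to right, this step is a 1,3-dipolar cycloaddition of a nitrile oxide to an alkene.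

Which atoms of the two molecules meet? Two bonds form, one at each end of the three-atom chain C9, N3, O4. C9-C2 joins the chlorine-bearing carbon to the methylene end. O4-C5 joins the oxygen to the sulfur-bearing carbon.

What happens to the multiple bonds as drawn? C2-C5 drops to a single bond. C9-N3, triple in the nitrile oxide, is drawn as a double bond in the product.

What shape do the reacting atoms take at the saddle point? At the transition state, C9, N3, O4, C5 and C2 form a ring of five atoms.

What is new in the product? `CS[C@H:5]1[O:4][N:3]=[C:9](Cl)[CH2:2]1` has a five-membered ring of three carbons, one nitrogen and one oxygen, and it carries no formal charges. C5 now bears O4 along with its methylthio group and hydrogen, and it is a stereocentre, drawn in one configuration. C9 still bears its chlorine.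

Counted from the complex of the two partners: electronic energies, gas phase, geometries from B3LYP-D3(BJ)/def2-SVP throughout. From the separated molecules this step's barrier at B3LYP-D3(BJ)/def2-SVP reads 0.8 kcal/mol; they first bind to a complex 7.5 kcal/mol below them, and from that complex the barriers here are counted. Keep basis-set superposition in mind: with a double-zeta basis, partners that sit close use each other's basis functions, so the complex and the saddle point both come out a few kcal/mol too low relative to the separated molecules.

Between B3LYP-D3(BJ)/def2-SVP and B3LYP-D3(BJ)/def2-TZVP this step's barrier moves by 0.0 kcal/mol: from 8.3 kcal/mol to 8.3 kcal/mol. Of its class 1,474 steps are computed alike: for them that move has a median of +0.7 kcal/mol, and eight of ten lie between +0.1 kcal/mol and +1.2 kcal/mol: this step lies under the lower end of that span. A next step of this class computed alike: its barrier at B3LYP-D3(BJ)/def2-SVP plus the class's median, give or take 0.6 kcal/mol, is what to expect at B3LYP-D3(BJ)/def2-TZVP: it held in eight of ten or more of these steps. For this step the sum is 9.0 kcal/mol and the barrier at B3LYP-D3(BJ)/def2-TZVP 8.3 kcal/mol: 0.7 kcal/mol apart, outside the allowance; with nothing added the two barriers lie 0.0 kcal/mol apart; this step is one of the 1,474 steps counted.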